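`CO[B:1](OC)[CH2:4][C:2]#[CH:3].CC(C)(Br)[CH:7]=[O:6]`

A ring of six reacting atoms, B1, C4, C2, C3, C7 and O6, stands at the saddle point of this step: `CO[B:1](OC)[CH2:4][C:2]#[CH:3].CC(C)(Br)[CH:7]=[O:6]>>CO[B:1](OC)[O:6][C@H:7](C(C)(C)Br)[CH:3]=[C:2]=[CH2:4]`. As drawn, from left to right, this step is a propargylboration of an aldehyde, in which the far end of the triple bond takes the carbonyl carbon over a ring of six.

The drawn structures show what has to change. Two bonds form, C3-C7 and B1-O6, and one breaks, C4-B1. C2-C4 rises to a double bond and O6-C7 drops to a single bond, while C3-C2, a triple bond in `[CH:3]#[C:2][CH2:4][B:1](OC)OC`, is drawn as a double bond in `[CH2:4]=[C:2]=[CH:3][C@H:7]([O:6][B:1](OC)OC)C(C)(C)Br`. Boron leaves C4 and ends on O6, the oxygen of `CC(C)(Br)C=O`.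

The saddle point and the minima on both sides were optimised at B3LYP-D3(BJ)/def2-SVP, and every other level named here is a single point on those geometries. How high is the barrier of this one saddle point at each level? What reaction energy does each level give? How far does each barrier lie from the value at the geometry's own level?

The level is B3LYP-D3(BJ)/def2-SVP in the gas phase and the energies are given in electronic energy, unless something else is named; a barrier is counted from the separated molecules. On this footing, the calculation arrives at a 2.7 kcal/mol barrier in electronic energy above the separated molecules at B3LYP-D3(BJ)/def2-SVP in the gas phase. The single points begin with a 12.1 kcal/mol barrier in electronic energy above the separated molecules at B3LYP/6-31G(d)//B3LYP-D3(BJ)/def2-SVP in the gas phase. The next basis set in that series brings a 12.3 kcal/mol barrier in electronic energy above the separated molecules at B3LYP/def2-SVP//B3LYP-D3(BJ)/def2-SVP in the gas phase. Another pair of single points opens with a 6.2 kcal/mol barrier in electronic energy above the separated molecules at ωB97X-D/def2-SVP//B3LYP-D3(BJ)/def2-SVP in the gas phase. Its partner in the pair yields a 10.9 kcal/mol barrier in electronic energy above the separated molecules at ωB97X-D/def2-TZVP//B3LYP-D3(BJ)/def2-SVP in the gas phase. The remaining single point gives a 1.8 kcal/mol barrier in electronic energy above the separated molecules at M06-2X/6-31G(d)//B3LYP-D3(BJ)/def2-SVP in the gas phase and a 10.0 kcal/mol barrier in electronic energy above the complex of the two partners at M06-2X/6-31G(d)//B3LYP-D3(BJ)/def2-SVP in the gas phase. Keep basis-set superposition in mind: with a double-zeta basis, partners that sit close use each other's basis functions, so the complex and the saddle point both come out a few kcal/mol too low relative to the separated molecules.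

Now the reaction energies. For the step to the product, the geometry's own level has a reaction energy in electronic energy between the separate, relaxed molecules of the two sides at B3LYP-D3(BJ)/def2-SVP in the gas phase that comes to -49.1 kcal/mol. The single points on the same minima start with a reaction energy in electronic energy between the separate, relaxed molecules of the two sides at B3LYP/6-31G(d)//B3LYP-D3(BJ)/def2-SVP in the gas phase that comes to -42.2 kcal/mol and a reaction energy in electronic energy between the separate, relaxed molecules of the two sides at B3LYP/def2-SVP//B3LYP-D3(BJ)/def2-SVP in the gas phase that comes to -41.7 kcal/mol. The next pair consists of a reaction energy in electronic energy between the separate, relaxed molecules of the two sides at ωB97X-D/def2-SVP//B3LYP-D3(BJ)/def2-SVP in the gas phase that comes to -48.5 kcal/mol and a reaction energy in electronic energy between the separate, relaxed molecules of the two sides at ωB97X-D/def2-TZVP//B3LYP-D3(BJ)/def2-SVP in the gas phase that comes to -43.5 kcal/mol. The series closes with a reaction energy in electronic energy between the separate, relaxed molecules of the two sides at M06-2X/6-31G(d)//B3LYP-D3(BJ)/def2-SVP in the gas phase that comes to -51.5 kcal/mol.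

The barriers can now be placed against the reference, in the same order of levels. To begin, set against B3LYP-D3(BJ)/def2-SVP, B3LYP/6-31G(d)//B3LYP-D3(BJ)/def2-SVP raises the barrier, counted from the separated molecules, by 9.4 kcal/mol, both in electronic energy in the gas phase. For the dispersion term taken on its own, at B3LYP-D3(BJ)/def2-SVP, in electronic energy, the D3(BJ) dispersion term lowers the barrier, counted from the separated molecules, by 9.6 kcal/mol. Next in the series, set against B3LYP-D3(BJ)/def2-SVP, ωB97X-D/def2-SVP//B3LYP-D3(BJ)/def2-SVP raises the barrier, counted from the separated molecules, by 3.5 kcal/mol, both in electronic energy in the gas phase. The other basis set of that pair comes after it: set against B3LYP-D3(BJ)/def2-SVP, ωB97X-D/def2-TZVP//B3LYP-D3(BJ)/def2-SVP raises the barrier, counted from the separated molecules, by 8.2 kcal/mol, both in electronic energy in the gas phase. Closing the series, set against B3LYP-D3(BJ)/def2-SVP, M06-2X/6-31G(d)//B3LYP-D3(BJ)/def2-SVP moves the barrier, counted from the separated molecules, by 0.9 kcal/mol, which counts as about the same, both in electronic energy in the gas phase.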